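I start with what is drawn. One molecule is `[CH:1]#[N+:4][O-:9]`: three heavy atoms in a row, C1, N4, O9. C1 carries one hydrogen. N4 carries a formal positive charge, O9 a formal negative charge. The other molecule is `COC(=O)[C:6]1=[CH:2]CCC1=O`. It is a ring of five carbons with a double bond C2-C6 inside it. C6 bears a methyl ester group and sits next to the ring ketone. C2 bears a hydrogen and sits next to a methylene group. So the two ends of the alkene are dressed differently.

Now the product, `COC(=O)[C@:6]12C(=O)CC[C@H:2]1[CH:1]=[N:4][O:9]2`. I trace the new ring atom by atom: C1, N4, O9, C6, C2, and round again to C1. Five atoms. C1-C2 forms. O9-C6 forms. C2-C6 drops to a single bond. In the drawing C1 and N4 are joined by a triple bond at the start and by a double bond at the end. C6 now holds four substituents: the ester group, the ketone carbon, C2 and O9. The new ring shares the C2-C6 edge with the old carbon ring.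

That leaves my questions. How high is the climb? Where on the path does the top lie? Do the two new bonds change together or one after the other? I answer none of them yet.

I need conventions before I walk. For energies, barriers are counted from the complex of the two partners; unless something else is named they are given in electronic energy, in the gas phase, at B3LYP-D3(BJ)/def2-SVP. For bonds, bond orders are Wiberg bond orders in the IAO basis.

I set out from the reactant end. I watch the two gaps, the one at the carbon end of the three-atom chain and the one at its oxygen end. The calculation shows that 24% into the stretch of the path in which the bonds change, the electronic energy at B3LYP-D3(BJ)/def2-SVP in the gas phase stands at 13.1 kcal/mol above the complex of the two partners; C1-C2 is 2.13 Å long (bond order 0.31), O9-C6 is 2.50 Å long (0.13).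

Next I ask for the top itself. As for its place, the transition state comes at 28% of the stretch of the path in which the bonds change. Its height comes out as a barrier of 13.2 kcal/mol in electronic energy above the complex of the two partners at B3LYP-D3(BJ)/def2-SVP in the gas phase. On the same geometries, a second energy evaluation yields a barrier of 17.2 kcal/mol in electronic energy above the complex of the two partners at ωB97M-V/def2-TZVP//B3LYP-D3(BJ)/def2-SVP in the gas phase.

I go on to the product end. The thing to look at now is the oxygen side of the new ring, at the carbon with the ester group, and beside it the carbon side. In the computed path, 99% into the stretch of the path in which the bonds change, the electronic energy at B3LYP-D3(BJ)/def2-SVP in the gas phase stands at 22.9 kcal/mol below the complex of the two partners; C1-C2 is 1.51 Å long (bond order 0.98), O9-C6 is 1.58 Å long (0.82).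

One question is still open, the sequence of the two closures. On that count, along the path C1-C2 changes before O9-C6.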